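`CCC[S@@:6](=O)[O:4][CH2:1][C:7](Cl)=[CH2:2]`

A: Start with the sulfur. S6 carries a propyl group and a terminal oxygen, and O4 joins it to the methylene carbon C1. C7, next to C1, bears a chlorine and holds a double bond to the methylene end C2. The step as drawn is `CCC[S@@:6](=O)[O:4][CH2:1][C:7](Cl)=[CH2:2]>>CCC[S:6](=O)([CH2:2][C:7](Cl)=[CH2:1])=[O:4]`.

B: Which bonds have to change?

A: C2-S6 forms and C1-O4 breaks. C2-C7 drops to a single bond, C7-C1 rises to a double bond, and O4-S6 gains double-bond character. The step drawn here, read from left to right, is a [2,3] rearrangement of an allyl sulfinate to an allyl sulfone.

B: The chlorine stands on C7, between the two carbon ends, and in the product the sulfur carries both oxygens. Does the new bond at sulfur keep pace with the loss of the old bond at oxygen, or does one run ahead? And how long are the two at the saddle point?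

A: The charges are IAO charges and the bond orders are of Wiberg's kind, in the IAO basis, at B3LYP-D3(BJ)/def2-SVP. The reacting atoms form a ring of five atoms at the saddle point. The optimised structure there has 2.50 Å for C2-S6 and 2.05 Å for C1-O4 at the transition state. The path starts with C1-O4 at 1.42 Å at the reactant end of the path and ends with C2-S6 at 1.85 Å at the product end of the path.

B: How far has each bond come at that point?

A: C2-S6 has covered 33% of the way to its product bond order at the transition state, and C1-O4 has covered 62% of the way to its product bond order. As for the sequence, along the path C2-S6 lags behind C1-O4.

B: Where does that place the saddle point between the two ends, and is there any intermediate stage?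

A: The two forming and breaking bonds have made 48% of their change in bond order on average at the transition state, and the saddle point is central. On the second question, the path runs in one stage.

B: Which atoms carry the change in charge as the carbon-oxygen bond stretches?

A: In the calculation, O4 has a charge of -0.57 e on O4 at the reactant end of the path and then a charge of -0.75 e on O4 at the transition state. S6 has a charge of 1.21 e on S6 at the reactant end of the path and then a charge of 1.43 e on S6 at the transition state.

B: How high is the pass, and where does the step end?

A: What follows is electronic energy at ωB97M-V/def2-TZVP on geometries from B3LYP-D3(BJ)/def2-SVP in the gas phase, with each barrier counted from the minimum at the reactant end of the path, wherever nothing else is named. The step faces a barrier that comes to 37.1 kcal/mol in electronic energy above the minimum at the reactant end of the path at ωB97M-V/def2-TZVP//B3LYP-D3(BJ)/def2-SVP in the gas phase. Its two ends are separated by a reaction energy of -8.0 kcal/mol in electronic energy between the minima at the two ends of the path at ωB97M-V/def2-TZVP//B3LYP-D3(BJ)/def2-SVP in the gas phase.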